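Student: Starting from `Fc1ccc([C:3]#[N+:1][CH2-:5])cc1.c1coc(C[C:7]#[CH:2])n1>>Fc1ccc([C:3]2=[N:1][CH2:5][CH:2]=[C:7]2Cc2ncco2)cc1`, how high is the barrier, and what does the transition state look like?

Tutor: The forecaster reasoned at the first look that the ylide carbon C5 should be a strongly nucleophilic end with a high-lying filled orbital. Let us set that thought beside the drawing. As drawn, from left to right, this step is a 1,3-dipolar cycloaddition of a nitrile ylide to an alkyne. Partner A is `[CH2-:5][N+:1]#[C:3]c1ccc(F)cc1`, which bears N1, C3 and C5, and partner B is `[CH:2]#[C:7]Cc1ncco1`, which bears C2 and C7. In the drawing, N1 stands between C3 and C5, C3 carries the fluorinated benzene ring, and C5 is a methylene end. C2 is the terminal alkyne carbon, and C7 carries the methylene group that leads to the oxazole ring. The bonds that must form are C3-C7 and C5-C2. C7-C2 and N1-C3 are each drawn as a triple bond on the left and a double bond on the right. The new ring of the product has five members.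

Now follow the forecast onward. The forecaster assumed that the alkyne would offer a low-lying empty orbital with its larger coefficient on C2, but was probably mistaken about that orbital's energy, which is fairly high in an unconjugated alkyne like this one. The forecaster expected C5 to attack C2 as the main interaction, and it expected C3 to approach C7. An uneven transition state should result, with C5-C2 the tighter contact and C3-C7 still a long one. The forecaster argued that the ylide should pay a small distortion cost because it would already be bent toward the ring. The forecaster reasoned that the assumed strong orbital match would keep the barrier low. The forecaster concluded that the transition state should sit early because the ring formation would release a great deal of energy and the forming bonds would be long.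

Now let us see what the calculation does with these structures. Here the level is ωB97M-V/def2-TZVP//B3LYP-D3(BJ)/def2-SVP in the gas phase, energies are told in electronic energy and a barrier is measured from the separated molecules, save where something else is named. Our opening question is how the path is built. The path runs in one stage, and its saddle point has a single imaginary frequency of 368i cm-1. Look at the motion in that mode. Of the stretching of the two forming bonds in the imaginary mode, C3-C7 makes up 28%, and of the stretching of the two forming bonds in the imaginary mode, C5-C2 makes up 72%.

How high is the climb, then? The calculation offers two heights for the same saddle point. One is a 2.4 kcal/mol barrier at B3LYP-D3(BJ)/def2-SVP in the gas phase, in electronic energy, above the separated molecules. The other is a 5.5 kcal/mol barrier at ωB97M-V/def2-TZVP//B3LYP-D3(BJ)/def2-SVP in the gas phase, in electronic energy, above the separated molecules. The blind forecast of 8.0 kcal/mol for the barrier in electronic energy above the separated molecules at ωB97M-V/def2-TZVP//B3LYP-D3(BJ)/def2-SVP in the gas phase came out 2.5 kcal/mol too high.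

What goes into that climb? Each partner pays to reach its shape at the saddle point. The electronic distortion energy of partner A at B3LYP-D3(BJ)/def2-SVP in the gas phase, 10.5 kcal/mol, is larger than that of partner B, 8.1 kcal/mol. Facing that cost stands an electronic interaction energy of -16.1 kcal/mol between the two distorted partners at the transition state at B3LYP-D3(BJ)/def2-SVP in the gas phase. At the far end of the path comes a reaction energy of -97.1 kcal/mol at ωB97M-V/def2-TZVP//B3LYP-D3(BJ)/def2-SVP in the gas phase, in electronic energy, between the separate, relaxed molecules of the two sides.

Now take the geometry, one forming bond at a time. The optimised saddle point has C3-C7 measuring 2.50 Å at the transition state. The forecast of 2.55 Å for C3-C7 came out 0.05 Å too long, which counts as a hit. Across the forming ring stands C5-C2 measuring 2.42 Å. The forecast of 2.20 Å for C5-C2 came out 0.22 Å too short. For scale, the product has C3-C7 measuring 1.50 Å at the product end of the path and C5-C2 measuring 1.50 Å.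

How much charge has crossed between the partners, and how far have the bonds come? Before we answer, a word on the terms: bond orders are Wiberg bond orders in the IAO basis and charges are IAO charges, at B3LYP-D3(BJ)/def2-SVP. Partner A has given up 0.10 e of charge at the transition state, and partner B has taken up 0.10 e of charge at the transition state. The saddle point has C3-C7 with a bond order of 0.20 at the transition state and C5-C2 with a bond order of 0.23. Two other bonds carry their own numbers, C7-C2 with a bond order of 2.64 and C5-N1 with a bond order of 1.48. C3-C7 has covered 18% of the way to its product bond order, and C5-C2 has covered 22% of the way to its product bond order. At the transition state, C5-C2 and C3-C7 are about equally far along. On average the two forming bonds stand at 20% of their change in bond order at the transition state. On the position of the saddle point along the path, the blind forecast that the transition state would be early holds: this is an early transition state.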